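Take this reaction and start with the groups at its reacting atoms, as drawn: `CC/[CH:9]=[C:3](\C)[C:7](=[OH+])[CH:2]=[CH2:8]>>CC[C@@H:9]1[CH2:8][CH+:2][C:7](O)=[C:3]1C`. As drawn, from left to right, this step is a Nazarov cyclisation. What do you find on the left? An open chain, a cation with no ring anywhere. At its centre stands C7, which carries an oxygen joined to it by a double bond, and that oxygen bears a hydrogen and the formal positive charge. Two carbon arms are bonded to C7. One arm is a vinyl group: C2 bears one hydrogen and is double-bonded to C8, and C8 is a methylene end. The other arm is substituted: C3 bears a methyl group and is double-bonded to C9, and C9 bears one hydrogen and an ethyl group.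

Which atoms have to meet? The two ends of the chain, C8 and C9. Count along the path from C8 through C2, C7 and C3 to C9 and you have five carbons, so one new bond between the ends closes a five-membered ring. Which bonds change? C8-C9 forms, as the one new bond of the step, and no bond breaks. C8-C2 drops to a single bond, and C3-C9 drops to a single bond in the same step. And what does the new ring carry? C9 is a stereocentre with its ethyl group and one hydrogen, C8 is a ring methylene, C2 bears one hydrogen and the formal positive charge, and C7 bears a hydroxyl group and a double bond to C3, which keeps its methyl group.

Both barriers are electronic energies in the gas phase, counted from the reactant at its lowest located minimum, on geometries from B3LYP-D3(BJ)/def2-SVP. This step's barrier reads 14.0 kcal/mol at M06-2X/def2-TZVP and 13.3 kcal/mol at ωB97M-V/def2-TZVP, a move by -0.7 kcal/mol. Its class, 133 steps computed alike, has a median of -0.7 kcal/mol for that change, with eight of ten from -1.4 kcal/mol to -0.2 kcal/mol: this step lies inside that span. The barrier at M06-2X/def2-TZVP with the class's median added came within 0.7 kcal/mol of the barrier at ωB97M-V/def2-TZVP in eight of ten or more of these steps: allow for as much on a next step of the class. On this step itself 14.0 kcal/mol with the median added gives 13.3 kcal/mol, 0.0 kcal/mol from the 13.3 kcal/mol at ωB97M-V/def2-TZVP: within that allowance; without the median added the miss is 0.7 kcal/mol; this step is itself among the 133 steps counted.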